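The alkyne `c1ccc(CC[C:9]#[CH:7])cc1` is terminal: C7 carries a hydrogen, and C9 carries a two-carbon chain that ends in a phenyl ring. The two methylene groups of that chain stand between C9 and the ring. In boron trichloride, `Cl[B:2](Cl)[Cl:6]`, B2 carries three chlorines, and Cl6 is one of them; B2 has no fourth neighbour as drawn. The reaction as drawn is `c1ccc(CC[C:9]#[CH:7])cc1.Cl[B:2](Cl)[Cl:6]>>Cl[B:2](Cl)/[C:9](CCc1ccccc1)=[CH:7]\[Cl:6]`. As drawn, from left to right, this step is a haloboration of an alkyne, boron and the halogen adding to one side over four centres. Two bonds form and one breaks. At the internal alkyne carbon, the new C9-B2 bond forms; at the terminal carbon, the new C7-Cl6 bond forms. The B2-Cl6 bond breaks, and Cl6 passes from boron to carbon. C9-C7, a triple bond in the alkyne, becomes a double bond. In the product, C9 bears a dichloroboryl group beside the chain, C7 bears Cl6 beside its hydrogen, and boron and Cl6 stand cis across the C9-C7 double bond. On geometries from B3LYP-D3(BJ)/def2-SVP throughout: electronic energies in the gas phase, with barriers from the separated molecules. From B3LYP-D3(BJ)/def2-SVP to B3LYP-D3(BJ)/def2-TZVP this step's barrier goes from 10.2 kcal/mol to 14.0 kcal/mol: by +3.8 kcal/mol. The moves of 87 steps computed alike in its class have the median +4.1 kcal/mol; eight of ten of those steps lie between +2.8 kcal/mol and +5.2 kcal/mol: this step lies inside that span. On a next step computed alike the B3LYP-D3(BJ)/def2-SVP barrier and the class's median together estimate the barrier that B3LYP-D3(BJ)/def2-TZVP would give, allowance 1.3 kcal/mol: in the class itself that held for eight of ten or more of the steps. Left as it stands, this step's 10.2 kcal/mol at B3LYP-D3(BJ)/def2-SVP lies 3.8 kcal/mol from its barrier at B3LYP-D3(BJ)/def2-TZVP; the sum with the median, 14.3 kcal/mol, is 0.3 kcal/mol off, within the allowance. This step belongs to the 87 steps counted.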